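I begin with what is drawn. One molecule is the diene `CCS/[CH:7]=[CH:8]/[CH:4]=[CH2:3]`. Its terminal carbon C7 bears an ethylthio group, and its other terminus C3 is a methylene end. The other molecule is the aldehyde `FC(F)[CH:2]=[O:9]`. Its carbonyl carbon C2 bears a difluoromethyl group, and O9 is the carbonyl oxygen.

Two diene termini meet two carbonyl atoms, so I see two ways to join them. In the meta way, C3-C2 and C7-O9 form: `CCS/[CH:7]=[CH:8]/[CH:4]=[CH2:3].FC(F)[CH:2]=[O:9]>>CCS[C@H:7]1[CH:8]=[CH:4][CH2:3][C@@H:2](C(F)F)[O:9]1`. In the ortho way, C7-C2 and C3-O9 form: `CCS/[CH:7]=[CH:8]/[CH:4]=[CH2:3].FC(F)[CH:2]=[O:9]>>CCS[C@@H:7]1[CH:8]=[CH:4][CH2:3][O:9][C@H:2]1C(F)F`. Either way, C4-C8 rises to a double bond and C2-O9 drops to a single bond. C3-C4 and C8-C7 drop to a single bond as well. The reacting atoms form a ring of six atoms at the transition state. Each way comes in an endo and an exo form. That gives me four paths: exo meta, endo meta, exo ortho and endo ortho. The meta products carry the ethylthio group and O9 on the same ring carbon, C7. The ortho products have C2 bonded to C7, the carbon with the ethylthio group.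

The forecaster expected that the sulfur on C7 would push the largest diene coefficient onto C3. The forecaster reasoned that C2 would carry the larger acceptor coefficient of the aldehyde. Matching those coefficients would mean bonding C3 to C2 and C7 to O9. The forecaster thought that the ortho paths would pair mismatched termini and would set the two substituents against each other at one forming bond. Both ortho paths should therefore sit above both meta paths. The forecaster reasoned that the difluoromethyl group would gain no attraction in the endo placement and would meet repulsion there. It expected that exo would lie below endo in each pair.

The level is ωB97M-V/def2-TZVP//B3LYP-D3(BJ)/def2-SVP in the gas phase, the energies are given in electronic energy and a barrier is counted from the separated molecules, unless something else is named. The blind forecast that the barriers would rise in the order the exo meta path, the endo meta path, the exo ortho path and the endo ortho path holds as far as the calculation tells them apart: in rising order of the barrier in electronic energy above the separated molecules at ωB97M-V/def2-TZVP//B3LYP-D3(BJ)/def2-SVP in the gas phase: the exo meta path, 13.2 kcal/mol, and the endo meta path, 13.3 kcal/mol, about the same; the exo ortho path, 22.9 kcal/mol, and the endo ortho path, 23.0 kcal/mol, about the same.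

I take the two meta paths side by side. The barrier in electronic energy above the separated molecules at ωB97M-V/def2-TZVP//B3LYP-D3(BJ)/def2-SVP in the gas phase of the endo meta path and that of the exo meta path lie 0.1 kcal/mol apart, which counts as about the same. The exo meta path and the endo meta path lie too close to name a winner. Now I cross to the other regiochemistry. Across the two exo paths, the barrier in electronic energy above the separated molecules at ωB97M-V/def2-TZVP//B3LYP-D3(BJ)/def2-SVP in the gas phase of the exo meta path lies 9.7 kcal/mol below that of the exo ortho path.

Next I ask what the transition states look like. By bond order is meant the Wiberg bond order in the IAO basis, by charge the IAO charge, at B3LYP-D3(BJ)/def2-SVP. I start with the meta paths. The transition state of the exo meta path is early, and the transition state of the endo meta path is early. On average the two forming bonds stand at 36% of their change in bond order at the transition state of the exo meta path, and on average the two forming bonds stand at 36% of their change in bond order at the transition state of the endo meta path. Then the two new bonds of each. At the transition state of the exo meta path, C7-O9 is less advanced than C3-C2, and at the transition state of the endo meta path, C3-C2 is further along than C7-O9.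

The ortho paths come next. The transition state of the exo ortho path is central, and the transition state of the endo ortho path is central. On average the two forming bonds stand at 41% of their change in bond order at the transition state of the exo ortho path, and on average the two forming bonds stand at 43% of their change in bond order at the transition state of the endo ortho path. How evenly do the two new bonds form on all four? In rising order of the synchronicity at the transition state: the endo meta path, 0.51, and the exo meta path, 0.55, about the same; the endo ortho path, 0.94, and the exo ortho path, 0.98, about the same.

Now the charges, with the diene termini on the two exo paths. The calculation has a charge of -0.30 e on C3 at the transition state of the exo meta path and a charge of -0.15 e on C7. The exo ortho partner has a charge of -0.26 e on C7 at the transition state of the exo ortho path and a charge of -0.12 e on C3.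

I turn to the aldehyde carbon. In rising order of the charge on C2 at the transition state: the endo ortho path, 0.10 e, and the exo ortho path, 0.10 e, about the same; the exo meta path, 0.14 e, and the endo meta path, 0.15 e, about the same. Does the charge on C2 at the transition state go along with the barrier here?

Among the four paths, in every pair that differs in both, the lower barrier in electronic energy above the separated molecules at ωB97M-V/def2-TZVP//B3LYP-D3(BJ)/def2-SVP in the gas phase goes with the more positive charge on C2 at the transition state.

The carbonyl oxygen is next. In rising order of the charge on O9 at the transition state: the endo meta path, -0.53 e, and the exo meta path, -0.52 e, about the same; the endo ortho path, -0.43 e, and the exo ortho path, -0.41 e, about the same. Does the charge on O9 at the transition state go along with the barrier here?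

Among the four paths, in every pair that differs in both, the lower barrier in electronic energy above the separated molecules at ωB97M-V/def2-TZVP//B3LYP-D3(BJ)/def2-SVP in the gas phase goes with the more negative charge on O9 at the transition state.

Now the reaction energies. In rising order of the reaction energy in electronic energy between the separate, relaxed molecules of the two sides at ωB97M-V/def2-TZVP//B3LYP-D3(BJ)/def2-SVP in the gas phase: the exo meta path, -36.0 kcal/mol; the endo meta path, -33.8 kcal/mol; the endo ortho path, -31.2 kcal/mol, and the exo ortho path, -30.5 kcal/mol, about the same. Does the reaction energy go along with the barrier here?

Among the four paths, in every pair that differs in both, the lower barrier in electronic energy above the separated molecules at ωB97M-V/def2-TZVP//B3LYP-D3(BJ)/def2-SVP in the gas phase goes with the lower reaction energy between the separate, relaxed molecules of the two sides.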